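`CC[OH:2].[N:9]#[N:6]>>CC[O:2]/[N:9]=[N:6]\[H]` shows ethanol adding across dinitrogen to give an ethoxy diazene. Of the two nitrogen atoms of dinitrogen, the one that takes the hydroxyl hydrogen or the one that takes the oxygen, whose charge turns negative by the largest amount on the way to the transition state?

As drawn, the hydroxyl group of the alcohol is split and its two parts land on neighbouring nitrogen atoms. N6-H2 forms, O2-N9 forms and O2-H2 breaks, and the reacting atoms close a ring of four at the transition state. In the calculation the reactant end of the path is one complex in which the two partners lie side by side.

The IAO charges on the named atoms, at B3LYP-D3(BJ)/def2-SVP, in e, each at the reactant end of the path, at the transition state and at the product end: H2 0.33, 0.28, 0.22; O2 -0.53, -0.49, -0.30; N9 0.00, 0.11, 0.08; N6 0.00, -0.11, -0.25.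

N6 is the nitrogen that ends up bonded to the hydrogen of the former hydroxyl group, with the other nitrogen as its only neighbour in dinitrogen; the largest shift toward negative charge among the named atoms on the way to the transition state is N6's: 0.11 e. N9 is the nitrogen next to it, the one that picks up the ethoxy oxygen; the largest shift toward positive charge among the named atoms on the way to the transition state is N9's: 0.11 e.

Again reactant end, transition state, product end of the path: the Wiberg orders (IAO basis, at B3LYP-D3(BJ)/def2-SVP) of the bonds that change: N6-H2 0.00, 0.63, 0.88; O2-N9 0.00, 0.54, 1.02; O2-H2 0.87, 0.26, 0.03; N9-N6 3.00, 2.41, 1.97.

O2-H2 is the bond of the hydroxyl group in ethanol, and O2-N9 joins the same oxygen to dinitrogen; at the transition state O2-H2, which breaks, has gone through 73% of its change in bond order, the most among the bonds that form or break, and O2-N9, which forms, through 53%, the least. O2-H2 makes up 80% of the stretching of the three forming and breaking bonds in the transition state's imaginary mode (865i cm-1): the largest share. Reactant end of the path, transition state, product end: in that order, the sum of the Wiberg orders of the changing bonds that end at one atom: N6 (N6-H2 and N9-N6): 3.00, 3.04, 2.85, the transition state's neither the lowest nor the highest of the three by as much as 0.10; N9 (O2-N9 and N9-N6): 3.00, 2.95, 2.99, all three within 0.10 of each other.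

For this addition of the ethanol hydroxyl group to dinitrogen the computed result is a 94.2 kcal/mol barrier in electronic energy above the separated molecules at ωB97M-V/def2-TZVP//B3LYP-D3(BJ)/def2-SVP in the gas phase.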